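How do the atoms of this step rearrange, and how far does its barrier depend on the calculation?

Let us begin with the groups on the reacting atoms, in the reaction as drawn: `CC(=O)[N-:4][N+:3](C)=[CH2:6].CC(=O)[C:7]#[CH:2]>>CC(=O)[N:4]1[N:3](C)[CH2:6][CH:2]=[C:7]1C(C)=O`. As drawn, from left to right, this step is a 1,3-dipolar cycloaddition of an azomethine imine to an alkyne.

Take the azomethine imine, `CC(=O)[N-:4][N+:3](C)=[CH2:6]`. N4 carries the formal negative charge and an acetyl group, so a carbonyl carbon stands right next to it. Its neighbour N3 carries the formal positive charge and a methyl group, and a double bond joins N3 to C6. C6 is a methylene end, with two hydrogens and no other substituent. The reacting chain of this molecule is thus the three atoms N4, N3 and C6, with a reacting atom at each end.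

Now the alkyne, `CC(=O)[C:7]#[CH:2]`. It is a terminal alkyne: C2 bears a single hydrogen, and C7 bears a second acetyl group. The two ends of its triple bond therefore carry different groups, and the labels tell us which end meets which atom of the chain.

Two bonds form between the molecules. C6-C2 joins the methylene end to the hydrogen-bearing alkyne carbon, and N4-C7 joins the acetyl-bearing nitrogen to the acetyl-bearing alkyne carbon. In the same step C6-N3 drops to a single bond, and C2-C7 drops to a double bond. No atom leaves and no hydrogen moves.

What is new in the product, `CC(=O)[C:7]1=[CH:2][CH2:6][N:3](C)[N:4]1C(C)=O`, is a five-membered ring of N4, N3, C6, C2 and C7, which carries no formal charges and has its one ring double bond between C2 and C7.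

The geometries come from B3LYP-D3(BJ)/def2-SVP; the barriers, electronic energies in the gas phase, count from the complex of the two partners. From the separated molecules this step's barrier at B3LYP-D3(BJ)/def2-SVP reads 1.7 kcal/mol; they first bind to a complex 5.5 kcal/mol below them, and from that complex the barriers here are counted. Keep basis-set superposition in mind: with a double-zeta basis, partners that sit close use each other's basis functions, so the complex and the saddle point both come out a few kcal/mol too low relative to the separated molecules. From B3LYP-D3(BJ)/def2-SVP to B3LYP-D3(BJ)/def2-TZVP this step's barrier goes from 7.2 kcal/mol to 8.6 kcal/mol: by +1.4 kcal/mol. The class's own record, 62 steps computed alike: a median move of +1.7 kcal/mol, eight of ten from +1.1 kcal/mol to +2.3 kcal/mol: this step lies inside that span. In eight of ten or more of these steps the class's median, added to the barrier at B3LYP-D3(BJ)/def2-SVP, gave the barrier at B3LYP-D3(BJ)/def2-TZVP to within 0.6 kcal/mol: on a next step of the class computed alike allow for that much. For this step too the sum came within the allowance: 8.9 kcal/mol, 0.3 kcal/mol from its barrier at B3LYP-D3(BJ)/def2-TZVP; without the median added the miss is 1.4 kcal/mol; this step is one of the 62 steps counted.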